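The forecaster reasoned that the two hydrogens would leave the ring as one molecule in a single closed event. The structures set the frame. The reactant `COC1[CH2:5][N:7](C)[CH2:6]1` is a four-membered ring in which N7, bearing a methyl group, stands between C5 and C6, while the fourth ring carbon carries a methoxy group. In the products `COC1[CH:6]=[N+:7](C)[CH-:5]1` and `[H][H]` the C5-H5 bond breaks, the C6-H6 bond breaks and the H5-H6 bond forms. As drawn, C5 ends with a formal negative charge, N7 with a formal positive charge, and N7-C6 rises to a double bond. The reacting atoms C5, H5, H6, C6 and N7 make up a ring of five atoms at the transition state.

The forecaster argued that a charge-separated product should cost a great deal of energy against a saturated amine. It reasoned that neither the methoxy group nor the methyl group would change this. The forecaster held that a closed loss of hydrogen should be intrinsically costly, since the new bond would have to form while both bonds from carbon to hydrogen give way. It thought that the two hydrogens would start apart from each other, because their carbons are separated by the nitrogen, and that extra bending would be demanded. On the barrier the forecaster concluded that it should exceed the energy of reaction by a wide margin. From the costly product the forecaster inferred that the transition state should lie late. It pictured C5-H5 as stretched past the midpoint of its breaking, and it expected H5-H6 to stand a little beyond the length of free hydrogen.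

The geometry comes before any energy. At the start the calculation gives a C5-H5 distance of 1.11 Å at the reactant end of the path and a C6-H6 distance of 1.11 Å. At the saddle point the calculation places H5-H6 at 0.88 Å and C5-H5 at 1.83 Å and C6-H6 at 1.86 Å at the transition state. For reference, the released molecule shows an H5-H6 distance of 0.77 Å at the product end of the path. As to the two bonds from carbon to hydrogen, C5-H5 at the transition state, 1.83 Å, and C6-H6, 1.86 Å, are about the same.

How far has each bond gone? A convention is needed at this point: bond orders are Wiberg bond orders in the IAO basis and charges are IAO charges, at B3LYP-D3(BJ)/def2-SVP. The calculation gives an H5-H6 bond order of 0.70 at the transition state, and for the two departing hydrogens the bond order of C5-H5 at the transition state, 0.24, and that of C6-H6, 0.23, are about the same. The bond from nitrogen to C6 shows an N7-C6 bond order of 1.29 at the transition state. By this count on average the three forming and breaking bonds stand at 75% of their change in bond order, and H5-H6, C5-H5 and C6-H6 are about equally far along at the transition state. As for the course of the path, along the path the bonds change in one stage. The charges describe the hydrogens on their way out. H5 goes from a charge of 0.10 e on H5 at the reactant end of the path to a charge of -0.03 e on H5 at the transition state. On the carbon that ends with the formal negative charge the calculation finds a charge of -0.16 e on C5 at the reactant end of the path and a charge of -0.23 e on C5 at the transition state.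

The energies come next, and their convention is stated once: what follows is electronic energy at ωB97M-V/def2-TZVP on geometries from B3LYP-D3(BJ)/def2-SVP in the gas phase wherever nothing else is named, with each barrier counted from the minimum at the reactant end of the path. The calculation gives a barrier of 81.9 kcal/mol in electronic energy above the minimum at the reactant end of the path at ωB97M-V/def2-TZVP//B3LYP-D3(BJ)/def2-SVP in the gas phase. For the step as a whole it gives a reaction energy of 76.6 kcal/mol in electronic energy between the minima at the two ends of the path at ωB97M-V/def2-TZVP//B3LYP-D3(BJ)/def2-SVP in the gas phase.

The guesses can now be taken in turn. On the height of the saddle point, the blind forecast of 98.0 kcal/mol for the barrier in electronic energy above the minimum at the reactant end of the path at ωB97M-V/def2-TZVP//B3LYP-D3(BJ)/def2-SVP in the gas phase came out 16.1 kcal/mol too high. On its position along the path, the blind forecast that the transition state would be late holds: this is a late transition state. On the new bond between the hydrogens, the blind forecast of 0.92 Å for H5-H6 at the transition state came out 0.04 Å too long, which counts as a hit. On the breaking bond at C5, the forecast of 1.55 Å for C5-H5 came out 0.28 Å too short.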